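Notes to self, starting with the groups at the reacting atoms. In `C[C:3]#[N+:2][CH2-:5]` a methyl group sits on C3, and C5 is a methylene end carrying the formal negative charge, with N2 next to it carrying the formal positive one. In `C1CC[C:9](=[O:4])C1` the carbonyl carbon C9 has a methylene group of the ring on each side, and O4 is its carbonyl oxygen. The whole step as drawn: `C[C:3]#[N+:2][CH2-:5].C1CC[C:9](=[O:4])C1>>C[C:3]1=[N:2][CH2:5][O:4][C:9]12CCCC2`. The step drawn here, read from left to right, is a 1,3-dipolar cycloaddition of a nitrile ylide to a carbonyl group. The left side holds two separate molecules, the ylide and cyclopentanone, a ring of five carbons with one carbonyl group. On the product side, C3-C9 is a new bond and C5-O4 is a new bond. C9-O4 drops to a single bond. The triple bond of the ylide is a double bond in the product, and the two formal charges are gone. The product `C[C:3]1=[N:2][CH2:5][O:4][C:9]12CCCC2` is one neutral molecule with two rings. The new ring has five members. It runs C3, N2, C5, O4, C9 and back to C3. C9 belongs to both rings, the other ring being the carbon ring of the ketone.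

The geometries come from B3LYP-D3(BJ)/def2-SVP and stay the same at both levels; the comparison is of electronic energies in the gas phase; by reaction energy is meant the difference between the separate, relaxed molecules of the two sides. This step's reaction energy reads -52.0 kcal/mol at B3LYP-D3(BJ)/def2-SVP and -47.2 kcal/mol at B3LYP-D3(BJ)/def2-TZVP: a shift of +4.8 kcal/mol. Within the class, over 51 counted steps, the median shift is +4.8 kcal/mol and eight of ten fall between +3.8 kcal/mol and +7.0 kcal/mol; among those counted, this step lies inside that span. On a further step of the class, add 4.8 kcal/mol to its reaction energy at B3LYP-D3(BJ)/def2-SVP to estimate the one at B3LYP-D3(BJ)/def2-TZVP, usually to within 2.2 kcal/mol (how far the span above reaches from its median); the margin tells how well the one level can stand in for the other in this class, not how accurate either is. On this step -52.0 kcal/mol plus 4.8 kcal/mol gives -47.2 kcal/mol, which is the value computed at B3LYP-D3(BJ)/def2-TZVP to the tenth.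

How often such an estimate holds was counted on some computed cases of the class; for further cases it may hold less often.

This step's reaction energy is better taken from ωB97M-V/def2-TZVP, which on the same geometries gives -58.4 kcal/mol.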